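At the reactant end of the path stands one open-chain cation, `CC(C)(C)/[CH:1]=[CH:2]/C(=[OH+])[CH:5]=[CH2:9]`. What does the drawing settle? The chain runs from C1, which carries the tert-butyl group, through C2 to the carbon that bears the oxygen, and on through C5 to the terminal methylene carbon C9. Two carbon-carbon double bonds are drawn, one between C1 and C2, the other between C5 and C9. The oxygen carries a hydrogen and the formal positive charge.

The product end is `CC(C)(C)[C@@H:1]1[CH:2]=C(O)[CH+:5][CH2:9]1`. Its ring holds five carbon atoms. In that drawing the formal positive charge stands on C5, and the oxygen carries none.

What has to change between the two drawings? C9-C1 forms. C9 is joined to C1, so a ring closes. C9-C5 drops to a single bond, C2-C1 drops to a single bond, the bond from C2 to the carbon that bears the oxygen rises to a double bond, and the carbon-oxygen bond drops to a single bond. That much can be read from the structures, and a sceptic stops there, because the drawings are silent on the route between them. Three questions stay open. How high is the barrier? Where along the path does the transition state lie? How many stages does the path have?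

Numbers mean nothing until their terms are fixed. Unless something else is named, an energy here is an electronic energy at B3LYP-D3(BJ)/def2-SVP in the gas phase, and a barrier is counted from the minimum at the reactant end of the path. By bond order is meant the Wiberg bond order in the IAO basis, by charge the IAO charge.

The atoms to watch are C9 and C1, the pair that has to end up bonded. Where do they stand near the start of the stretch in which the bonds change? At 4% of the stretch of the path in which the bonds change the electronic energy at B3LYP-D3(BJ)/def2-SVP in the gas phase is 9.8 kcal/mol above the minimum at the reactant end of the path, with C9-C1 at 2.65 Å (bond order 0.09).

The next thing to locate is the top of the path. Where is it? The transition state comes at 60% of the stretch of the path in which the bonds change, and judged by how far the bond changes have come, the transition state is central. What do C9 and C1 look like at that top? At 60% of the stretch of the path in which the bonds change the electronic energy at B3LYP-D3(BJ)/def2-SVP in the gas phase is 20.3 kcal/mol above the minimum at the reactant end of the path, with C9-C1 at 2.03 Å (bond order 0.47). One more check on the new bond is needed, the place where its change reaches the middle. C9-C1 reaches half of its change at 63% of the stretch of the path in which the bonds change.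

Now the height, and a height from one method invites a second reckoning. The step has a barrier in electronic energy above the minimum at the reactant end of the path at B3LYP-D3(BJ)/def2-SVP in the gas phase that comes to 20.3 kcal/mol. Beside it stands a barrier in electronic energy above the minimum at the reactant end of the path at ωB97M-V/def2-TZVP//B3LYP-D3(BJ)/def2-SVP in the gas phase that comes to 18.9 kcal/mol.

Does anything interrupt the way from reactant to product, a resting place that the drawings cannot reveal? The path has a single stage.

What remains to inspect is the far end of the stretch, with the ring of the product in view. How do C9 and C1 stand there? At 99% of the stretch of the path in which the bonds change the electronic energy at B3LYP-D3(BJ)/def2-SVP in the gas phase is 7.9 kcal/mol above the minimum at the reactant end of the path, with C9-C1 at 1.57 Å (bond order 0.94).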